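Which bonds have to be made and broken in `c1ccc(C[S@@:3]([CH2:9][CH:7]=[CH2:1])=[O:6])cc1>>c1ccc(C[S:3][O:6][CH2:1][CH:7]=[CH2:9])cc1`? You need C1-O6 to form and C9-S3 to break. The step drawn here, read from left to right, is a [2,3]-sigmatropic rearrangement of an allylic sulfoxide or selenoxide (the Mislow-Evans type).

What are you looking at on the left? It is an allyl benzyl sulfoxide. Sulfur S3 carries oxygen O6 through a drawn double bond, the benzyl group through its methylene carbon, and the allyl chain through C9. Read that chain outward from the sulfur: C9 is a methylene carbon, C7 bears one hydrogen, and C1 is the terminal methylene carbon of the double bond C1-C7. S3 is drawn with a defined configuration.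

And on the right? It is a sulfenate ester. S3 carries the benzyl group and O6, O6 carries the allyl chain through C1, and no configuration is marked at S3. What becomes of the other bonds at the reacting atoms? S3-O6 drops to a single bond, C1-C7 drops to a single bond, and C7-C9 rises to a double bond. You now find C1 as a methylene carbon between O6 and C7, and C9 as the terminal methylene carbon, with two hydrogens.

A reaction energy is the difference between the reactant and the product, each at its lowest located minimum; one set of geometries, optimised at B3LYP-D3(BJ)/def2-SVP, serves both levels; the energies are electronic, in the gas phase. At B3LYP-D3(BJ)/def2-SVP this step's reaction energy is -7.5 kcal/mol; at B3LYP-D3(BJ)/def2-TZVP it is 3.9 kcal/mol, a shift of +11.4 kcal/mol; the reaction energy's sign turns between the two levels. In this class, with 139 steps counted, the same change of level shifts the reaction energy by +11.6 kcal/mol in the median, by +6.5 kcal/mol to +13.0 kcal/mol in eight of ten; this step, one of those counted, lies inside that span. On a further step of the class, its reaction energy at B3LYP-D3(BJ)/def2-SVP plus 11.6 kcal/mol stands for the one at B3LYP-D3(BJ)/def2-TZVP, allowing 5.1 kcal/mol, that span's farthest reach from its median; that margin is on the change of level alone. Applied to this step, the rule turns -7.5 kcal/mol into 4.1 kcal/mol (plus 11.6 kcal/mol), where B3LYP-D3(BJ)/def2-TZVP gives 3.9 kcal/mol, a gap of 0.2 kcal/mol, inside the margin.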